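`[F:4][C:3][F:7].C[C:9]#[CH:6]`

To the forecaster the drawn structures suggested a single closing event, in which the carbene carbon C3 would add across the triple bond. The reaction is `[F:4][C:3][F:7].C[C:9]#[CH:6]>>C[C:9]1=[CH:6][C@:3]1([F:4])[F:7]`. As drawn, C3 carries F4 and F7 and has no other neighbour. The alkyne has a methyl group on C9 and a hydrogen on C6. In the product C3 is joined to both alkyne carbons, so a three-membered ring closes: C3-C6 forms, C3-C9 forms, and C6-C9 drops to a double bond. For naming, partner A is `[F:4][C:3][F:7]`, which bears C3, F4 and F7, and partner B is `[CH:6]#[C:9]C`, which bears C6 and C9.

The forecaster reasoned that the lone pairs of the two fluorines would feed the empty orbital on C3, and that this should steady the free carbene and dull its appetite for electrons. It reasoned that the barrier should therefore stand above that of a carbene without such help. The forecaster judged an alkyne to be a poorer partner than an alkene for this carbene, so the electronic part of the climb was expected to be neither negligible nor severe. The cost of bringing two free molecules into one assembly would then be added on top, and the free-energy barrier was guessed on these grounds.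

On geometry, the forecaster expected an uneven approach. It reasoned that the methyl group would let C9 carry the positive character that should develop as the carbene attacks. The carbene would then lean toward the terminal carbon C6, so that C3-C6 should be the closer contact at the saddle point while C3-C9 was expected to remain the more distant one. Both separations were expected to exceed the ring bonds of the product. The forecaster inferred from such stretched contacts that the transition state would be early.

The geometry comes first. The optimised saddle point has C3-C6 measuring 2.48 Å at the transition state. On this contact to the terminal carbon, the forecast of 2.08 Å for C3-C6 is 0.40 Å shorter than the calculated value. The other new contact, to the methyl-bearing carbon, appears as C3-C9 measuring 1.92 Å. The forecast of 2.45 Å for C3-C9 is 0.53 Å longer than the calculated value. For reference, the closed ring shows C3-C6 measuring 1.45 Å at the product end of the path and C3-C9 measuring 1.45 Å.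

The next question is how far the bonding has changed at that point. Here charges are IAO charges and bond orders are Wiberg bond orders in the IAO basis, at B3LYP-D3(BJ)/def2-SVP. In the calculation, C3-C6 has made 36% of its change in bond order at the transition state, and C3-C9 has made 43% of its change in bond order. The former triple bond retains a C6-C9 bond order of 2.44. Over both new bonds, the two forming bonds have made 39% of their change in bond order on average. Regarding the place of the saddle point along the path, the blind forecast that the transition state would be early holds: the transition state is early.

What remains is the height of the climb. As a convention, unless something else is named, an energy here is a free energy (harmonic, 1 atm) at ωB97M-V/def2-TZVP on geometries from B3LYP-D3(BJ)/def2-SVP in the gas phase, and a barrier is counted from the separated molecules. The electronic part can be split between the two molecules: the 0.7 kcal/mol of electronic energy to distort partner A, the 7.5 kcal/mol of electronic energy to distort partner B and the electronic interaction energy of -1.9 kcal/mol between them add up to the barrier of 6.3 kcal/mol in electronic energy above the separated molecules at B3LYP-D3(BJ)/def2-SVP in the gas phase. The ring closure as a whole has a reaction energy of -35.1 kcal/mol in free energy (harmonic, 1 atm) between the separate, relaxed molecules of the two sides at ωB97M-V/def2-TZVP//B3LYP-D3(BJ)/def2-SVP in the gas phase. For the climb itself the computed result is a barrier of 24.1 kcal/mol in free energy (harmonic, 1 atm) above the separated molecules at ωB97M-V/def2-TZVP//B3LYP-D3(BJ)/def2-SVP in the gas phase. Against that figure, the blind forecast of 21.0 kcal/mol for the barrier in free energy (harmonic, 1 atm) above the separated molecules at ωB97M-V/def2-TZVP//B3LYP-D3(BJ)/def2-SVP in the gas phase lies 3.1 kcal/mol under the calculated value.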